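`C1CCC(CC[S@@H+:7][SiH2-:2])C1>>C1CCC(CC[S:7][SiH3:2])C1`

`Clc1cccc(CC[S@@H+:7][SiH2-:2])c1>>Clc1cccc(CC[S:7][SiH3:2])c1`

The pair shown is made of two reactions of a single class: each time, from left to right as drawn, a shift of a hydrogen from sulfur to silicon in the Lewis adduct of a silylene with a single thiol molecule, the second half of the insertion into the S-H bond, computed in the gas phase.

One group separates the two structures: the cyclopentyl member ends in a cyclopentyl ring, and the 3-chlorophenyl member ends in a 3-chlorophenyl ring. The cyclopentyl ring is a saturated ring of five carbons. The 3-chlorophenyl ring is a benzene ring of six carbons, with one ring carbon lying between the carbon that bears the chlorine and the carbon that bears the two-carbon chain. On the left-hand side of each reaction stands a single molecule in which S7 carries a formal plus charge and three bonds, to the chain, to Si2 and to H7, while Si2 carries a formal minus charge and two hydrogens of its own. On the right-hand side stands a neutral molecule: S7 and Si2 carry no formal charge, S7 has two bonds, to the chain and to Si2, and Si2 carries three hydrogens, the former H7 among them. Si2-H7 is the new bond in both members. S7-H7 is lost in both. On each side of each reaction the changed ring stands on no reacting atom and next to none: two methylene carbons separate it from S7.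

Neither the kind of energy nor the medium changes: each number is an electronic reaction energy in the gas phase; for both members the reaction energy is taken between the reactant and the product, each at its lowest located minimum, right-hand side less left-hand side; a difference of 1.0 kcal/mol or less is too close to call; above that, the lower reaction energy is the more negative or less positive one; the structures of reactants and products were optimised once, at B3LYP-D3(BJ)/def2-SVP, and both levels use them.

At B3LYP-D3(BJ)/def2-SVP the cyclopentyl member shows a reaction energy of -43.4 kcal/mol, the 3-chlorophenyl member one of -44.3 kcal/mol; the two differ by 0.9 kcal/mol: too close to call.

At ωB97M-V/def2-TZVP the reaction energy of the cyclopentyl member is -44.2 kcal/mol and that of the 3-chlorophenyl member -45.3 kcal/mol; the two differ by 1.1 kcal/mol, with the 3-chlorophenyl member the lower.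

The 3-chlorophenyl member's reaction energy less the cyclopentyl member's equals the energy of an exchange on paper, in which the 3-chlorophenyl member's reaction runs forwards and the cyclopentyl member's backwards.

From B3LYP-D3(BJ)/def2-SVP to ωB97M-V/def2-TZVP, -0.8 kcal/mol is the shift of the cyclopentyl member's reaction energy and -1.0 kcal/mol that of the 3-chlorophenyl member's; with its sign, the difference is -0.9 kcal/mol before and -1.1 kcal/mol after the change, 0.2 kcal/mol apart.

For 123 counted pairs from 117 reactions of the class, this change of level shifts a reaction energy by 1.4 kcal/mol and the difference within a pair by 0.4 kcal/mol, median sizes; in eight pairs out of ten the difference changes by at most 0.7 kcal/mol; 60 pairs can be ranked at B3LYP-D3(BJ)/def2-SVP, and at ωB97M-V/def2-TZVP the ranking is unchanged in 49, reversed in none and lost, as too close, in 11; the pairs counted for the class include this pair.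

If a further pair from the class is to be judged, take the difference at ωB97M-V/def2-TZVP to be its value at B3LYP-D3(BJ)/def2-SVP: within 0.7 kcal/mol of that value eight times out of ten; in 49 of the 60 ranked pairs the lower member stays the same; single reaction energies are shifted at least twice as much, 1.4 kcal/mol against 0.4 kcal/mol in the median; whether either level is right in itself, these counts do not say.

For this pair the rule is off by 0.2 kcal/mol, a miss within the 0.7 kcal/mol that covers eight pairs in ten; no ranking can be given at B3LYP-D3(BJ)/def2-SVP; at ωB97M-V/def2-TZVP the 3-chlorophenyl member is the lower.

How often such an estimate holds was counted on some computed cases of the class; for further cases it may hold less often.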